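The bonds to be made in `O=[C:3]=[C:5](F)F.Cl[C:8]#[CH:6]>>O=[C:3]1[C:5](F)(F)[CH:6]=[C:8]1Cl` are C5-C6 and C3-C8. The step drawn here, read from left to right, is a [2+2] cycloaddition of a ketene with an alkyne to a cyclobutenone. The ketene `O=[C:3]=[C:5](F)F` carries its oxygen on C3 and both fluorines on C5, and C3 and C5 are doubly bonded. The alkyne `Cl[C:8]#[CH:6]` carries chlorine on C8 and hydrogen on C6, with a triple bond between these two carbons. C5 is joined to C6 and C3 to C8, so a ring closes. The drawn product `O=[C:3]1[C:8](Cl)=[CH:6][C:5]1(F)F` has a four-membered ring. In it the oxygen stays on C3, the two fluorines on C5, the chlorine on C8 and the hydrogen on C6. C5-C3 drops to a single bond. C8-C6 is drawn as a double bond in the ring, where it was triple in the alkyne. The two new bonds differ in what they join: C5-C6 links the carbon bearing the fluorines to the carbon bearing hydrogen, and C3-C8 links the carbon bearing oxygen to the carbon bearing chlorine. The drawing leaves the course of the step open.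

Where does the transition state lie? The transition state lies at 14% of the stretch of the path in which the bonds change. What follows is electronic energy at B3LYP-D3(BJ)/def2-SVP in the gas phase wherever nothing else is named, with each barrier counted from the complex of the two partners. The bond orders are of Wiberg's kind, in the IAO basis. The atoms to watch are C3 and C8, with C5 and C6 beside them. At 14% of the stretch of the path in which the bonds change the electronic energy at B3LYP-D3(BJ)/def2-SVP in the gas phase is 11.8 kcal/mol above the complex of the two partners, with C5-C6 at 2.76 Å (bond order 0.10), C3-C8 at 1.97 Å (0.33). In the calculation the climb of the step comes out as a barrier of 11.8 kcal/mol in electronic energy above the complex of the two partners at B3LYP-D3(BJ)/def2-SVP in the gas phase. Beside it stands a barrier of 14.8 kcal/mol in electronic energy above the complex of the two partners at ωB97M-V/def2-TZVP//B3LYP-D3(BJ)/def2-SVP in the gas phase.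

Which of the two new bonds has come further at the transition state? C3-C8 is further along than C5-C6 at the transition state. How far have the two of them come there? The two forming bonds have made 22% of their change in bond order at the transition state, on average: by that measure (under 40% early, over 60% late) it is early; where it lies on the way, in per cent of the stretch, is another measure. Do C5-C6 and C3-C8 form together or one after the other? Along the path C5-C6 lags behind C3-C8. Where along the path does each bond reach the midpoint of its change? C3-C8 reaches half of its change at 18% of the stretch of the path in which the bonds change, and C5-C6 reaches half of its change at 64% of that stretch. The path runs in two stages through a single transition state, with no minimum between them.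

The atoms to watch next are C5 and C6, the pair that closes the ring. At 75% of the stretch of the path in which the bonds change the electronic energy at B3LYP-D3(BJ)/def2-SVP in the gas phase is 11.8 kcal/mol below the complex of the two partners, with C5-C6 at 2.13 Å (bond order 0.59), C3-C8 at 1.50 Å (0.91). The point at 75% of that stretch is not the path's end: its energy stands 61.9 kcal/mol above the minimum at the product end of the path. The calculation gives a reaction energy in electronic energy between the minima at the two ends of the path at B3LYP-D3(BJ)/def2-SVP in the gas phase that comes to -73.7 kcal/mol.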